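`CC(=O)[N-:3]/[N+:1](C)=[N:2]/C(F)(F)F.Cl[C:4]#[CH:9]>>CC(=O)[N:3]1[N:1](C)[N:2](C(F)(F)F)[C:4](Cl)=[CH:9]1`

`CC(=O)[N-:3]/[N+:1](C)=[N:2]/C(F)(F)F.FC(F)[C:4]#[CH:9]>>CC(=O)[N:3]1[N:1](C)[N:2](C(F)(F)F)[C:4](C(F)F)=[CH:9]1`

The pair shown is made of two reactions of a single class: from left to right as drawn, a 1,3-dipolar cycloaddition of an azimine to an alkyne each time.

The chloro member and the difluoromethyl member differ in the group on C4: a chlorine atom in the chloro member, a difluoromethyl group in the difluoromethyl member. The left-hand side of each reaction holds the same azimine, a chain of three nitrogen atoms: N3 carries an acetyl group and a formal negative charge, N1 a methyl group and a formal positive charge, and N2, joined to N1 by a double bond, a trifluoromethyl group. The second molecule on that side is the alkyne, with the triple bond C4-C9 and a hydrogen atom on C9. The right-hand side of each reaction is one neutral molecule with a ring of five atoms: N3, N1, N2, C4 and C9. Two bonds stand there that the left-hand side lacks, N2-C4 and N3-C9, and no link between two atoms is gone. N2-N1 drops to a single bond, and C4-C9, triple on the left-hand side, is double on the right-hand side. The varied group sits directly on C4, an atom whose bonds change, on both sides: on the left-hand side at one end of the triple bond, on the right-hand side at a ring atom that also holds the new bond N2-C4.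

A reaction energy is, for both members, the difference between the separate, relaxed molecules of the two sides, left-hand side subtracted from right-hand side; the reaction energies compared are electronic ones, for the gas phase; reactants and products keep the structures optimised at B3LYP-D3(BJ)/def2-SVP, at whichever level their energy is computed; reaction energies are ranked with their signs, the more negative being the lower, and not ranked at 1.0 kcal/mol or less apart.

The chloro member's reaction energy at B3LYP/def2-SVP amounts to -62.3 kcal/mol, the difluoromethyl member's to -67.0 kcal/mol, so that the difluoromethyl member lies 4.7 kcal/mol lower.

At B3LYP-D3(BJ)/def2-SVP the chloro member shows a reaction energy of -69.8 kcal/mol, the difluoromethyl member one of -74.9 kcal/mol; the difference comes to 5.1 kcal/mol, and the lower value belongs to the difluoromethyl member.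

The difference, the difluoromethyl member's reaction energy less the chloro member's, is what a formal exchange would cost or give: the difluoromethyl member's reaction forwards together with the chloro member's backwards.

Between B3LYP/def2-SVP and B3LYP-D3(BJ)/def2-SVP the shifts in reaction energy are -7.5 kcal/mol for the chloro member, -7.9 kcal/mol for the difluoromethyl member; the difference was -4.7 kcal/mol and becomes -5.1 kcal/mol: a change of 0.4 kcal/mol.

For this class the count runs over 570 pairs, which draw on 377 reactions: the median sizes are 8.0 kcal/mol for the shift of a reaction energy and 0.4 kcal/mol for the change of a difference; in eight pairs out of ten the change stays at 0.9 kcal/mol or less; for the 460 pairs that can be ranked at B3LYP/def2-SVP, the ranking at B3LYP-D3(BJ)/def2-SVP is the same in 424, reversed in none and too close to call in 36; this pair was itself counted.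

Given a further pair from this class, take the difference at B3LYP-D3(BJ)/def2-SVP to be its value at B3LYP/def2-SVP: within 0.9 kcal/mol of that value eight times out of ten; in 424 of the 460 ranked pairs the lower member stays the same; single reaction energies are shifted at least twice as much, 8.0 kcal/mol against 0.4 kcal/mol in the median; the 0.9 kcal/mol reflects how the differences scatter, not how accurate either level is.

This pair: a change of 0.4 kcal/mol in the difference, within the 0.9 kcal/mol that covers eight pairs in ten; at B3LYP/def2-SVP as at B3LYP-D3(BJ)/def2-SVP, the lower reaction energy belongs to the difluoromethyl member.

How often such an estimate holds was counted on some computed cases of the class; for further cases it may hold less often.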